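`CC(=O)OC[C@:1]1([N:8](C)C)[N:7]=[N:9]1`

A: The bonds to name are C1-N7 and C1-N9 in `CC(=O)OC[C@:1]1([N:8](C)C)[N:7]=[N:9]1>>CC(=O)OC[C:1][N:8](C)C.[N:7]#[N:9]`: both break, and no new bond forms.

B: What stays on each side once those two are gone?

A: N7 and N9 leave together as dinitrogen, and N7-N9 rises to a triple bond. The three-membered ring of C1, N7 and N9 is gone in the product.

B: And the carbon that is left behind?

A: C1 has four neighbours in the reactant and two in the product: N8, the nitrogen with its two methyl groups, and a methylene carbon that carries the acetate ester. C1 bears no hydrogen on either side.

As drawn, from left to right, this step is a loss of dinitrogen from a diazirine to a carbene.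

B: Where was the geometry found, and what is still open?

A: The saddle point and the minima on both sides were optimised at B3LYP-D3(BJ)/def2-SVP, and every other level here is a single point on those geometries. Two questions are open. How high is the saddle point above the reactant, and how far does that number differ from level to level?

B: Start with the level of the geometry.

A: Unless something else is named, an energy here is an electronic energy at B3LYP-D3(BJ)/def2-SVP in the gas phase, and a barrier is counted from the reactant at its lowest located minimum. The step has a barrier of 15.3 kcal/mol in electronic energy above the reactant at its lowest located minimum at B3LYP-D3(BJ)/def2-SVP in the gas phase. Between the two sides the calculation finds a -15.1 kcal/mol reaction energy in electronic energy between the separate, relaxed molecules of the two sides at B3LYP-D3(BJ)/def2-SVP in the gas phase.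

B: Keep the basis set. What comes from B3LYP/def2-SVP on those geometries?

A: That single point yields a barrier of 14.7 kcal/mol in electronic energy above the reactant at its lowest located minimum at B3LYP/def2-SVP//B3LYP-D3(BJ)/def2-SVP in the gas phase. For the two sides it yields a -18.6 kcal/mol reaction energy in electronic energy between the separate, relaxed molecules of the two sides at B3LYP/def2-SVP//B3LYP-D3(BJ)/def2-SVP in the gas phase. Going from B3LYP-D3(BJ)/def2-SVP to B3LYP/def2-SVP//B3LYP-D3(BJ)/def2-SVP, in electronic energy in the gas phase, moves the barrier, counted from the reactant at its lowest located minimum, by 0.6 kcal/mol, which counts as about the same.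

B: Now a different functional and a different basis set. What does PBE0-D3(BJ)/def2-TZVP give?

A: The step now has a barrier of 17.4 kcal/mol in electronic energy above the reactant at its lowest located minimum at PBE0-D3(BJ)/def2-TZVP//B3LYP-D3(BJ)/def2-SVP in the gas phase. The two sides come out with a -13.4 kcal/mol reaction energy in electronic energy between the separate, relaxed molecules of the two sides at PBE0-D3(BJ)/def2-TZVP//B3LYP-D3(BJ)/def2-SVP in the gas phase. Going from B3LYP-D3(BJ)/def2-SVP to PBE0-D3(BJ)/def2-TZVP//B3LYP-D3(BJ)/def2-SVP, in electronic energy in the gas phase, raises the barrier, counted from the reactant at its lowest located minimum, by 2.1 kcal/mol.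

B: One level remains on these geometries, ωB97X-D/def2-TZVP. What are its two numbers for this saddle point and these minima?

A: Its single point yields a barrier of 18.4 kcal/mol in electronic energy above the reactant at its lowest located minimum at ωB97X-D/def2-TZVP//B3LYP-D3(BJ)/def2-SVP in the gas phase. For the two sides the calculation has a -19.2 kcal/mol reaction energy in electronic energy between the separate, relaxed molecules of the two sides at ωB97X-D/def2-TZVP//B3LYP-D3(BJ)/def2-SVP in the gas phase. Going from B3LYP-D3(BJ)/def2-SVP to ωB97X-D/def2-TZVP//B3LYP-D3(BJ)/def2-SVP, in electronic energy in the gas phase, raises the barrier, counted from the reactant at its lowest located minimum, by 3.1 kcal/mol.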